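`O=[C:9]([NH2:1])[CH3:5].[CH2:8]=[CH2:6]`

We have a methyl group, C5, and a nitrogen, N1, both sitting on the carbonyl carbon C9; N1 carries H1 and one further hydrogen. Beside this molecule stands `[CH2:8]=[CH2:6]`, two methylene ends, C6 and C8, each with two hydrogens and no other group. Let us put the whole reaction on the board: `O=[C:9]([NH2:1])[CH3:5].[CH2:8]=[CH2:6]>>[CH3:8][CH2:6][CH3:5].O=[C:9]=[NH:1]`. Comparing the two sides, we see that C8-H1 forms and C5-C6 forms, while N1-H1 breaks and C5-C9 breaks. N1-C9 rises to a double bond and C6-C8 drops to a single bond. So H1 passes from N1 to C8 and C5 passes from C9 to C6, and the atoms H1, N1, C9, C5, C6 and C8 make a ring of six atoms at the transition state.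

What should such a step cost? The forecaster reasoned that C5 would have to be partly bonded to C9 and C6 at once. It expected this shift of carbon to cost more than a shift of hydrogen. The forecaster reasoned that the two methylene ends would stabilize no developing charge. The forecaster judged that C5-C6 and C5-C9 would change together because the same carbon would be passing between them. It reasoned that the hydrogen transfer from N1 to C8 would run ahead, and that the shift of C5 would be completed past the saddle, so the path would run in two stages. The forecaster concluded that the transition state would sit centrally because loss and gain of bonding would balance.

We settle our terms here. What follows is electronic energy at B3LYP-D3(BJ)/def2-SVP in the gas phase wherever nothing else is named, with each barrier counted from the complex of the two partners. The charges are IAO charges and the bond orders are of Wiberg's kind, in the IAO basis.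

Let us keep our eyes on H1 and on C5. 2% into the stretch of the path in which the bonds change, the electronic energy at B3LYP-D3(BJ)/def2-SVP in the gas phase stands at 37.9 kcal/mol above the complex of the two partners; C8-H1 is 1.86 Å long (bond order 0.06), C5-C6 is 2.34 Å long (0.04), N1-H1 is 1.03 Å long (0.83), C5-C9 is 1.57 Å long (0.94).

Where does the transition state lie? The transition state lies at 38% of the stretch of the path in which the bonds change. The blind forecast that the transition state would be central holds: the four forming and breaking bonds have made 56% of their change in bond order at the transition state, on average: by that measure (under 40% early, over 60% late) it is central; where it lies on the way, in per cent of the stretch, is another measure.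

The saddle carries a barrier in electronic energy above the complex of the two partners at ωB97M-V/def2-TZVP//B3LYP-D3(BJ)/def2-SVP in the gas phase that comes to 91.1 kcal/mol. Beside it stands a barrier in electronic energy above the complex of the two partners at B3LYP-D3(BJ)/def2-SVP in the gas phase that comes to 86.6 kcal/mol. The blind forecast of 75.0 kcal/mol for the barrier in electronic energy above the complex of the two partners at B3LYP-D3(BJ)/def2-SVP in the gas phase was 11.6 kcal/mol too low.

Do the bonds change together or one after the other? Along the path C5-C9 lags behind N1-H1, and along the path C8-H1 changes before C5-C6. On the pair of bonds at C5, the blind forecast that the two bonds would change together along the path is left without a verdict here. The forecast that the path would run in two stages does not hold: the path runs in one stage.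

We turn to C5 and H1 once more, at the other edge of the stretch. 99% into the stretch of the path in which the bonds change, the electronic energy at B3LYP-D3(BJ)/def2-SVP in the gas phase stands at 38.4 kcal/mol above the complex of the two partners; C8-H1 is 1.09 Å long (bond order 0.93), C5-C6 is 1.68 Å long (0.98), N1-H1 is 2.05 Å long (0.03), C5-C9 is 2.20 Å long (0.10). The point at 99% of that stretch is not the path's end: its energy stands 48.3 kcal/mol above the minimum at the product end of the path. Then comes a reaction energy in electronic energy between the minima at the two ends of the path at B3LYP-D3(BJ)/def2-SVP in the gas phase that comes to -9.9 kcal/mol.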